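`C[C:2](=O)[C:4](N)=O.N/[CH:9]=[CH:8]/O`

Two bonds have to be made, C4-C9 and C2-C8, and one bond has to break, C4-C2. I start from the drawn structures. One molecule is `C[C:2](=O)[C:4](N)=O`. In it C2 is the ketone carbon and carries a methyl group. C4 is the amide carbon. The two carbonyl carbons are joined directly. The other molecule is `N/[CH:9]=[CH:8]/O`. C9 carries the amino group, C8 the hydroxyl group, and a double bond links them.

I commit to the connectivity. C4 goes to C9. C2 goes to C8. C8-C9 drops to a single bond. The two alkene carbons end up between the two carbonyl carbons, and the product is `CC(=O)[C@H](O)[C@@H](N)C(N)=O`.

At the saddle point the reacting atoms C2, C4, C9 and C8 form a ring of four atoms. All of this happens in the same step.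

Now I need an energy, and an energy needs a convention. Here energies are given in electronic energy at B3LYP-D3(BJ)/def2-SVP in the gas phase, unless something else is named, and a barrier is counted from the separated molecules. The geometries come from that level, and the other two levels are single points on them.

What is open? What does each of the other two levels do to the barrier, and by how much? How high is the barrier at each of the three?

I take the shifts before the barriers. I begin with the neighbouring level: in electronic energy in the gas phase, the change from B3LYP-D3(BJ)/def2-SVP to B3LYP/def2-SVP//B3LYP-D3(BJ)/def2-SVP raises the barrier, counted from the separated molecules, by 8.4 kcal/mol. Then I turn to the third level: in electronic energy in the gas phase, the change from B3LYP-D3(BJ)/def2-SVP to M06-2X/def2-TZVP//B3LYP-D3(BJ)/def2-SVP raises the barrier, counted from the separated molecules, by 7.1 kcal/mol.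

Now the barriers themselves, in the same order of levels. For the geometry's own level the calculation finds a barrier of 23.6 kcal/mol in electronic energy above the separated molecules at B3LYP-D3(BJ)/def2-SVP in the gas phase. Next comes a barrier of 32.0 kcal/mol in electronic energy above the separated molecules at B3LYP/def2-SVP//B3LYP-D3(BJ)/def2-SVP in the gas phase. The third single point yields a barrier of 30.7 kcal/mol in electronic energy above the separated molecules at M06-2X/def2-TZVP//B3LYP-D3(BJ)/def2-SVP in the gas phase.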